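Two bonds have to be made in `COC(=O)[CH:1]=[N+:8]=[N-:7].C/[N:9]=[CH:3]/CC(F)(F)F>>COC(=O)[C@H:1]1[N:8]=[N:7][N:9](C)[C@@H:3]1CC(F)(F)F`, C1-C3 and N7-N9, and none is broken outright. The step drawn here, read from left to right, is a 1,3-dipolar cycloaddition of a diazo compound to an imine.

The molecule on the left is the diazo compound `COC(=O)[CH:1]=[N+:8]=[N-:7]`. Its carbon C1 carries one hydrogen and a methyl ester group and is joined by a double bond to N8. N8 bears the formal positive charge and is joined by a second double bond to the terminal N7, which bears the formal negative charge. Its partner is the imine `C/[N:9]=[CH:3]/CC(F)(F)F`, drawn as the trans isomer, with its double bond between C3 and N9. N9 bears a methyl group; C3 bears one hydrogen and a methylene group that carries a trifluoromethyl group.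

The new C1-C3 bond links the carbon of the diazo compound to the carbon of the imine. The new N7-N9 bond links the terminal nitrogen of the diazo compound to the imine nitrogen. C1-N8 drops to a single bond, and C3-N9 drops to a single bond. N8 and N7 are drawn with a double bond between them on both sides of the arrow. At the saddle point, where the ester carbonyl group is s-trans to the C1-N8 bond, the reacting atoms form a ring of five atoms.

In the product `COC(=O)[C@H:1]1[N:8]=[N:7][N:9](C)[C@@H:3]1CC(F)(F)F` a five-membered ring of three nitrogen atoms and two carbon atoms is new. N8 and N7 carry no formal charge, N9 is a ring nitrogen bearing its methyl group, and C1 and C3 are stereocentres, each drawn with a defined configuration and each still bearing its hydrogen.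

On geometries from B3LYP-D3(BJ)/def2-SVP throughout: electronic energies in the gas phase, with barriers from the separated molecules. 28.1 kcal/mol at B3LYP/def2-SVP, 19.8 kcal/mol at B3LYP-D3(BJ)/def2-SVP: this step's barrier moves by -8.3 kcal/mol between the two. That move has a median of -8.5 kcal/mol in its class (46 steps computed alike) and runs from -10.2 kcal/mol to -6.5 kcal/mol in eight of ten: this step lies inside that span. In eight of ten or more of these steps the class's median, added to the barrier at B3LYP/def2-SVP, gave the barrier at B3LYP-D3(BJ)/def2-SVP to within 2.0 kcal/mol: on a next step of the class computed alike allow for that much. For this step too the sum came within the allowance: 19.6 kcal/mol, 0.2 kcal/mol from its barrier at B3LYP-D3(BJ)/def2-SVP; taken as it is, the barrier at B3LYP/def2-SVP misses that at B3LYP-D3(BJ)/def2-SVP by 8.3 kcal/mol; this step is one of the 46 steps counted.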